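`c1ccc([C:7]#[N+:8][N-:9][C:1](c2ccco2)=[O:5])cc1`

A phenyl ring sits on C7, and a furan ring, joined through the carbon next to its oxygen, sits on C1. Next to C7 stands N8; next to C1 stand N9 and the carbonyl oxygen O5. The step as drawn is `c1ccc([C:7]#[N+:8][N-:9][C:1](c2ccco2)=[O:5])cc1>>c1ccc(-[c:7]2[o:5][c:1](-c3ccco3)[n:9][n:8]2)cc1`.

The step drawn here, read from left to right, is a ring closure of an N-acyl nitrile imine to a 1,3,4-oxadiazole.

What is the molecule on the left? It is an open chain that runs from C7 through N8, N9 and C1 to O5. C7 is triple-bonded to N8, and N8 carries a formal positive charge. N9 is bonded to N8 and to the carbonyl carbon C1, and it carries a formal negative charge. The two charges cancel, and the molecule as a whole is neutral.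

What is the molecule on the right? It holds three rings, linked by single bonds: the phenyl ring, the furan ring and, between them, the new oxadiazole ring. That new ring has five members: one oxygen, two nitrogens and two carbons. Within it, O5 stands between C1 and C7, and the two nitrogens are bonded to each other. This molecule carries no formal charges.

Which bonds are new, and which are gone? The two ends of the chain become bonded: C7-O5 forms, and it closes the ring. It is the one new bond, and the drawing shows none that breaks.

What happens to the bonds along the chain? Write the new ring with localised bonds. C1-O5 drops to a single bond, N9-C1 rises to a double bond, and C7-N8 drops from a triple to a double bond.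

One set of geometries, optimised at B3LYP-D3(BJ)/def2-SVP, serves both levels; the comparison is of electronic energies in the gas phase; a reaction energy is the difference between the reactant and the product, each at its lowest located minimum. This step's reaction energy is -36.3 kcal/mol at M06-2X/def2-TZVP and -39.7 kcal/mol at ωB97M-V/def2-TZVP; that is a shift of -3.4 kcal/mol. Over 134 counted steps of this class, the same change of level shifts the reaction energy by -3.3 kcal/mol in the median, by -3.6 kcal/mol to -3.1 kcal/mol in eight of ten; this step, one of those counted, lies inside that span. On a further step of the class, the estimate of the reaction energy at ωB97M-V/def2-TZVP is the value at M06-2X/def2-TZVP less 3.3 kcal/mol, with a margin of 0.3 kcal/mol (how far that span reaches from its median); that margin is on the change of level alone. For this step the rule yields -36.3 kcal/mol less 3.3 kcal/mol, that is -39.6 kcal/mol, where ωB97M-V/def2-TZVP gives -39.7 kcal/mol; the two values lie 0.1 kcal/mol apart, inside the margin.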